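Groups at the reacting atoms, as drawn in `C/[C:8](N)=[N:9]\[NH:2][CH:7]=O>>C[C@:8]1(N)[N:9]([CH:7]=O)[NH:2]1`: C8 carries a methyl group and an amino group and has a double bond to N9. N9 has a single bond to N2 and no further substituent. N2 carries one hydrogen and the formyl carbon C7, and C7 has its own hydrogen and a double bond to oxygen. The reactant is an open chain, neutral, with no ring anywhere. The product is neutral too, and the atom count on both sides is the same, so this is an isomerisation. What is called its class here: steps of two public data sets, computed anew, whose bonds form, break and change in order between the same elements and in the same pattern as this one's.

Reading the labels across the arrow, the formyl group changes its nitrogen. N2-C7 breaks, and the formyl group leaves N2 with its carbon-oxygen double bond and its hydrogen intact. C7-N9 forms, and that same group now stands on the neighbouring nitrogen. N2 also gets a new partner: N2-C8 forms. C8-N9 drops to a single bond. The reacting atoms are N2, C7, N9 and C8, and at the saddle point they form a ring of four atoms. The nitrogen-nitrogen bond stays in place, the methyl and amino groups stay on C8, and no hydrogen changes its atom. New in the product is a three-membered ring of C8, N9 and N2. C8 now bears the methyl group, the amino group and both ring nitrogens, and it is drawn with a defined configuration; N9 bears the formyl group; N2 bears its hydrogen.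

Electronic energies in the gas phase, barriers from the minimum at the reactant end of the path; both levels on geometries from B3LYP-D3(BJ)/def2-SVP. From B3LYP/def2-SVP to B3LYP-D3(BJ)/def2-SVP this step's barrier goes from 71.4 kcal/mol to 71.5 kcal/mol: by +0.1 kcal/mol. That move has a median of -0.6 kcal/mol in its class (101 steps computed alike) and runs from -1.7 kcal/mol to +0.2 kcal/mol in eight of ten: this step lies inside that span. A next step of this class computed alike: its barrier at B3LYP/def2-SVP plus the class's median, give or take 1.1 kcal/mol, is what to expect at B3LYP-D3(BJ)/def2-SVP: it held in eight of ten or more of these steps. This step's own sum, 70.8 kcal/mol, misses its barrier at B3LYP-D3(BJ)/def2-SVP by 0.7 kcal/mol: within the allowance; with nothing added the two barriers lie 0.1 kcal/mol apart; this step is itself among the 101 steps counted.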